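Take the reactant end of the path, with every bond still in its place: `C[Se@:1]([CH2:4][C:2](C1OCCO1)=[CH2:5])=[O:8]`. Se1 carries a methyl group, the oxygen O8 and the carbon C4. C4 is joined to C2. C2 holds two things: a ring of five atoms with two oxygens in it, and a double bond out to the methylene end C5. Reading along the chain, O8 is bonded to Se1, Se1 to C4, C4 to C2 and C2 to C5, so O8 and C5 are the two ends of a chain of five atoms. The whole change, as drawn, is `C[Se@:1]([CH2:4][C:2](C1OCCO1)=[CH2:5])=[O:8]>>C[Se:1][O:8][CH2:5][C:2](C1OCCO1)=[CH2:4]`.

The step drawn here, read from left to right, is a [2,3]-sigmatropic rearrangement of an allylic sulfoxide or selenoxide (the Mislow-Evans type).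

Compare the two sides of the arrow. C5-O8 forms, a new bond between the two ends of that chain. C4-Se1 breaks, so selenium keeps only its methyl group and O8. C2-C4 rises to a double bond, C5-C2 drops to a single bond, and Se1-O8 drops to a single bond. The old methylene end C5 now carries oxygen, and C4 is the new methylene end. The ring with the two oxygens and the methyl group on selenium stay as they are. The reacting atoms, Se1, O8, C5, C2 and C4, form a ring of five atoms at the transition state.

Now to the calculation. Here the level is B3LYP-D3(BJ)/def2-SVP in the gas phase, energies are told in electronic energy and a barrier is measured from the minimum at the reactant end of the path, save where something else is named. The bond orders are of Wiberg's kind, in the IAO basis.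

In the calculation, the two pairs of atoms to look at are C5 with O8 and C4 with Se1. 24% of the way along the stretch of the path in which the bonds change, the electronic energy at B3LYP-D3(BJ)/def2-SVP in the gas phase lies 8.7 kcal/mol above the minimum at the reactant end of the path; C5-O8 measures 2.40 Å (bond order 0.14), C4-Se1 measures 2.30 Å (0.60).

Where does the transition state lie? 47% of the stretch of the path in which the bonds change lies before the transition state.

And where does it stand in terms of bond order? At the transition state the two forming and breaking bonds stand, on average, at 42% of their change in bond order; under 40% counts as early and over 60% as late, so it is central; the per cent of the stretch measures something else, the place on the way.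

How high is the top of the path? The path itself has a 12.2 kcal/mol barrier at B3LYP-D3(BJ)/def2-SVP in the gas phase, in electronic energy, above the minimum at the reactant end of the path. Beside it stands a 19.6 kcal/mol barrier at ωB97M-V/def2-TZVP//B3LYP-D3(BJ)/def2-SVP in the gas phase, in electronic energy, above the minimum at the reactant end of the path. The path runs in one stage.

On the other side of the top, C5 with O8 and C4 with Se1 are again the atoms to look at. 96% of the way along the stretch of the path in which the bonds change, the electronic energy at B3LYP-D3(BJ)/def2-SVP in the gas phase lies 4.6 kcal/mol below the minimum at the reactant end of the path; C5-O8 measures 1.46 Å (bond order 0.91), C4-Se1 measures 2.94 Å (0.05). The path goes on beyond the point at 96% of that stretch: the energy there is still 11.1 kcal/mol above the minimum at the product end of the path. For the whole step the calculation finds a -15.7 kcal/mol reaction energy at B3LYP-D3(BJ)/def2-SVP in the gas phase, in electronic energy, between the minima at the two ends of the path.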